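Let us put the step on the board: `C(=O)(c1ccc(cc1)Br)c1c2[c:5]c(OC[CH:8]=[CH2:1])c3c(cccc3)c2oc1>>c1ccc2c(c3OC[C@@H:8]([CH2:1])[c:5]3c3c2occ3C(c2ccc(cc2)Br)=O)c1`. C8-C5 forms as a new bond. C1-C8 falls to a single bond. As drawn, no bond breaks. The step is a closure of a five-membered ring by an aryl radical onto an allyl group.

Now we look at what sits on and next to the reacting atoms. In the reactant, C5 is the ring carbon that carries the unpaired electron. On one side it has the ring carbon bearing the ether oxygen. On the other side it has a fusion carbon of the furan, and the furan carbon beyond that holds the para-bromobenzoyl group. C8 is the inner carbon of the allyl group, tied through a methylene to that ether oxygen, and C1 is the terminal methylene. In the product, C1 carries the unpaired electron and stays outside the new ring. That ring holds the ether oxygen, its methylene and three further carbons.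

So we have two questions for the transition state. How far apart are C8 and C5 there, and how long is C1-C8? At the transition state we find a C8-C5 distance of 2.33 Å at the transition state and C1-C8 measuring 1.34 Å at the saddle point. Beside these we put C1-C8 measuring 1.32 Å at the reactant end. What do the same two bonds look like with the ring closed? The calculation returns C8-C5 of length 1.52 Å at the product end of the path and C1-C8 measuring 1.49 Å in the path's last minimum.

What is the barrier, and what is the reaction energy? For the energies, numbers mean gas-phase electronic energy, counted from the path's first minimum. A neural network potential named OrbMol v2 gave both energies and geometries. This closure has a 3.2 kcal/mol barrier. The balance of the step is a -32.8 kcal/mol reaction energy between the path's two minima. A single starting conformer stands behind the barrier. The potential was trained to match ωB97M-V with def2-TZVPD.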